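`CCOc1ccc(OC[C@H:4]2c3ccc(OC(C)C)cc3C[CH2:3][N:6]2[C:1](=[O:5])[c:7]2c(F)ccc[cH:2]2)cc1`

A: A benzene ring carrying an isopropoxy group is fused to a saturated ring that holds N6, with C4 and C3 bonded to that nitrogen. C4 bears a methylene arm that leads through oxygen to another benzene ring, which has an ethoxy group at its far end. N6 bears the carbonyl carbon C1, and C1 bears a benzene ring with fluorine beside the point of attachment.

B: Here it is: `CCOc1ccc(OC[C@H:4]2c3ccc(OC(C)C)cc3C[CH2:3][N:6]2[C:1](=[O:5])[c:7]2c(F)ccc[cH:2]2)cc1`. What moves?

A: The moving part is C1-N6. The step is a turn around the bond from carbon to nitrogen of a tertiary amide.

B: What supplied the numbers?

A: The origin of the structures and energies is OrbMol v2, a neural network potential.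

B: The forecaster saw the kind of step, the drawing and a short note on the start, and no number. It reasoned that the nitrogen fed its electrons into the carbonyl and held the amide in one plane, and that turning C1-N6 would undo that overlap, leaving a barrier made mostly of that loss. It judged that the weakly competing aryl ring, already turned aside by its fluorine, and the pressure from branched C4 against the oxygen or the aryl ring would bring the barrier below that of a simple dialkyl amide. It added that with nothing around the molecule to steady the charge-separated form, the barrier would fall further. It still allowed some steric cost, for the fluorinated ring had to slip past C4 or C3 and the nitrogen was tied into its ring. It pictured the saddle with the nitrogen pyramidalised, its electron pair turned away from the carbonyl oxygen, and the axis stretched almost to a true single bond.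

A: What did the calculation give?

B: Counting starts at the starting form, with gas-phase electronic energy. The path makes a climb of 19.4 kcal/mol to the saddle point. The path started from a single starting conformer. For the barrier the guess came to 15.0 kcal/mol, 4.4 kcal/mol too low. End minus start is -0.8 kcal/mol, too little to call one the lower.

A: How do the atoms travel?

B: C4 and C3 trade places: C4 is on the side of O5 in the form it leaves, C3 in the form it reaches. The torsion O5-C1-N6-C3 is about 165° in the form it leaves, 71° in the transition state and about 5° in the form it reaches. At the saddle point the torsion O5-C1-N6-C4 comes to -62°; it is about 0° in the form it leaves and about -175° in the form it reaches. At the saddle point C4 and C3 straddle the carbonyl plane and lean toward O5.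

A: And the axis?

B: At the saddle point C1-N6 stands at 1.42 Å; it is 1.36 Å in the form it leaves and 1.36 Å in the form it reaches. The guess of 1.44 Å for the axis at the saddle point lay 0.02 Å too long. At the saddle point C1-O5 measures 1.21 Å; it is 1.22 Å in the form it leaves and 1.22 Å in the form it reaches. C1-C7 reads 1.49 Å in the transition state, against 1.50 Å in the form it leaves and 1.51 Å in the form it reaches. At the transition state the angle sum at N6 comes to about 340°; it is 359° in the form it leaves and 360° in the form it reaches.

A: Does the fluorinated ring stay still?

B: C1-C7 turns as well on the way; the departure from flat about C1-C7 moves from about 50° through about 35° at the saddle to about 60°.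

A: What stands behind these energies?

B: OrbMol v2 was fitted to ωB97M-V with def2-TZVPD.

A: Was any other saddle searched for?

B: Only one of the two ways over the top was computed.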